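What has to happen to the bonds in `[H]/[N:9]=[CH:6]\CN.[OH:2][CH2:3][CH3:1]>>[O:2]=[CH2:3].NC[CH:6]([NH2:9])[CH3:1]`, and how far does the barrier of that step depend on the way it is calculated?

Two bonds have to be made, C1-C6 and H2-N9, and two have to be broken, C3-C1 and O2-H2, in this step. Steps of two public data sets, computed anew, with the same pattern of forming, breaking and order-changing bonds between the same elements make up its class.

Take the partners in turn. The imine `[H]/[N:9]=[CH:6]\CN` is an open chain: N9 is double-bonded to C6, and N9 carries one hydrogen. C6 carries one hydrogen of its own and an aminomethyl group, whose nitrogen takes no part in the changes as drawn. The alcohol `[OH:2][CH2:3][CH3:1]` is ethanol. Its oxygen O2 bears H2 and is bonded to the methylene carbon C3, and C3 is bonded to the methyl carbon C1, which holds three hydrogens. Both molecules are neutral as drawn.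

H2 passes from O2 over to N9, and the methyl group, with C1 at its head, passes from C3 over to C6. C3-O2 rises to a double bond, and C6-N9 drops to a single bond. The two hydrogens on C3 remain on it. Read around the reacting atoms in the order C6, C1, C3, O2, H2, N9, these six form a ring of six atoms at the saddle point.

Two molecules come out. `[CH2:3]=[O:2]` is formaldehyde, made of C3 with its two hydrogens and O2. `[CH3:1][CH:6]([NH2:9])CN` is a diamine with a new carbon-carbon bond: C6 now bears the methyl group, and N9, an amino nitrogen now, bears the former H2 and the hydrogen it started with.

Barriers from the separated molecules, in electronic energy, in the gas phase, on geometries optimised at B3LYP-D3(BJ)/def2-SVP. The barrier of this step: 61.8 kcal/mol at B3LYP/def2-SVP; 55.3 kcal/mol at B3LYP-D3(BJ)/def2-SVP; the move, -6.5 kcal/mol. That move has a median of -6.7 kcal/mol in its class (130 steps computed alike) and runs from -8.1 kcal/mol to -5.5 kcal/mol in eight of ten: this step lies inside that span. Add the class's median to a barrier at B3LYP/def2-SVP: in eight of ten or more of these steps the sum lay within 1.4 kcal/mol of the barrier at B3LYP-D3(BJ)/def2-SVP; on a next step of the class allow for as much. For this step too the sum came within the allowance: 55.1 kcal/mol, 0.2 kcal/mol from its barrier at B3LYP-D3(BJ)/def2-SVP; taken as it is, the barrier at B3LYP/def2-SVP misses that at B3LYP-D3(BJ)/def2-SVP by 6.5 kcal/mol; this step is itself among the 130 steps counted.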